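Two paths leave from the same two molecules, and they part at one choice: which alkyne carbon goes to which end of the ring partner. The ring partner is `O=C1CC[N+:1](=[CH2:5])[N-:6]1`, a five-membered ring with a carbonyl group in it. N1 carries a positive charge and a double bond to the methylene end C5. Its neighbour N6 carries a negative charge and is bonded to the carbonyl carbon. The other molecule is `C[Si](C)(C)[C:4]#[CH:3]`, where C4 bears the trimethylsilyl group and C3 bears the hydrogen. C5 and N6 are the two atoms of the ring partner that take up new bonds, and each alkyne carbon has to find one of them.

Draw the silyl-bearing carbon onto the methylene end and you have the path called substituted carbon at carbon: `O=C1CC[N+:1](=[CH2:5])[N-:6]1.C[Si](C)(C)[C:4]#[CH:3]>>C[Si](C)(C)[C:4]1=[CH:3][N:6]2C(=O)CC[N:1]2[CH2:5]1`. Here C5-C4 and N6-C3 form, and the product is `C[Si](C)(C)C1=CN2C(=O)CCN2C1`. Swap the two alkyne carbons and you have the path called substituted carbon at nitrogen: `O=C1CC[N+:1](=[CH2:5])[N-:6]1.C[Si](C)(C)[C:4]#[CH:3]>>C[Si](C)(C)[C:4]1=[CH:3][CH2:5][N:1]2CCC(=O)[N:6]21`. Here C5-C3 and N6-C4 form, and the product is `C[Si](C)(C)[C:4]1=[CH:3][CH2:5][N:1]2CCC(=O)[N:6]12`, with the silyl-bearing carbon now on nitrogen. In both drawings C5-N1 drops to a single bond, and the alkyne's triple bond ends up as a double bond. Each product holds two rings that share the nitrogen-nitrogen bond.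

To judge a new bond I go by its bond order, and by bond order is meant the Wiberg bond order in the IAO basis, at B3LYP-D3(BJ)/def2-SVP. Anyone who has to assign a product from these drawings has three questions. How far apart are the reacting atoms at each transition state? How high is each barrier? And do the two new bonds keep pace within a path?

Take the substituted carbon at carbon path. The optimised structure has 2.24 Å for C5-C4 and 2.16 Å for N6-C3 at the transition state of the substituted carbon at carbon path. As for bond order, the two forming bonds have made 30% of their change in bond order on average.

Now the substituted carbon at nitrogen path, where C5 and N6 meet the opposite alkyne carbons. Here the calculation has 2.05 Å for C5-C3 and 2.56 Å for N6-C4 at the transition state of the substituted carbon at nitrogen path. In bond order, the two forming bonds have made 29% of their change in bond order on average.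

With both structures in hand, the next thing to ask about is the height of the barrier. Unless the sentence names something else, read every energy as electronic energy at ωB97M-V/def2-TZVP on geometries from B3LYP-D3(BJ)/def2-SVP in the gas phase and every barrier as measured from the separated molecules. Set beside each other, the barrier in electronic energy above the separated molecules at ωB97M-V/def2-TZVP//B3LYP-D3(BJ)/def2-SVP in the gas phase on the substituted carbon at nitrogen path, 7.7 kcal/mol, and that on the substituted carbon at carbon path, 7.8 kcal/mol, are about the same. The barrier in electronic energy above the separated molecules at ωB97M-V/def2-TZVP//B3LYP-D3(BJ)/def2-SVP in the gas phase of the substituted carbon at carbon path and that of the substituted carbon at nitrogen path lie 0.1 kcal/mol apart, which counts as about the same. On the question of which way round the alkyne goes, the substituted carbon at nitrogen path and the substituted carbon at carbon path lie too close to name a winner.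

The two structures can still differ in shape, and that is worth a look. Where on its path does each one stand? The transition state is early in both paths. Do the two new bonds keep pace? The synchronicity at the transition state of the substituted carbon at carbon path, 0.92, is larger than that at the transition state of the substituted carbon at nitrogen path, 0.63. And bond by bond? At the transition state of the substituted carbon at carbon path, C5-C4 and N6-C3 are about equally far along, and C5-C3 is further along than N6-C4 at the transition state of the substituted carbon at nitrogen path.

What about the two products? The reaction energy in electronic energy between the separate, relaxed molecules of the two sides at ωB97M-V/def2-TZVP//B3LYP-D3(BJ)/def2-SVP in the gas phase on the substituted carbon at carbon path, -53.1 kcal/mol, is higher than that on the substituted carbon at nitrogen path, -55.2 kcal/mol. One check remains, the barrier at the level that produced the geometries, for the reader to set beside the figures above. The barrier in electronic energy above the separated molecules at B3LYP-D3(BJ)/def2-SVP in the gas phase on the substituted carbon at nitrogen path, 0.8 kcal/mol, is lower than that on the substituted carbon at carbon path, 3.6 kcal/mol.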